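Take the drawing, `CC[C@@H]1[C@@H]([N+](=O)[O-])[C@@H:9]2[CH:7]=[CH:2][C@H:8]1[C:4](=O)[O:3]2>>O=[C:4]=[O:3].CC[C@@H]1[C@@H]([N+](=O)[O-])[CH:9]=[CH:7][CH:2]=[CH:8]1`, and ask what sits around the reacting atoms. C4 carries a carbonyl oxygen and is bonded to C8 and O3, and O3 is bonded to C9. The carbon next to C9 bears the nitro group, and the carbon next to C8 bears the ethyl group. C7 and C2, joined by a double bond, link C9 to C8.

The step drawn here, read from left to right, is a retro-Diels-Alder loss of carbon dioxide from the bicyclic adduct of a 2-pyrone and an alkene.

What has to change? C8-C4 breaks and C9-O3 breaks. C2-C7 drops to a single bond, C8-C2 and C7-C9 each rise to a double bond, and O3-C4 rises to a double bond in the departing carbon dioxide. The drawing is silent on how far each bond has gone at the saddle point, and silent on the cost.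

The forecaster reasoned that stretching C9-O3 would let negative character sit on oxygen. It expected this bond to be the further along at the transition state. It expected both breaking bonds to be stretched but not cleaved there. The forecaster reasoned that two strong single bonds would have to be weakened before the new double bonds would pay back, and it expected a barrier to match.

How long are the two bonds to begin with? The calculation starts from a C8-C4 distance of 1.53 Å at the reactant end of the path and a C9-O3 distance of 1.44 Å. And at the saddle point? The optimised structure has C8-C4 at 1.79 Å and C9-O3 at 2.16 Å at the transition state. For the carbon-carbon bond, the forecast of 2.15 Å for C8-C4 proved 0.36 Å too long. The forecast of 2.10 Å for C9-O3 proved 0.06 Å too short, which counts as a hit.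

How far has each bond come in electronic terms? By bond order is meant the Wiberg bond order in the IAO basis, by charge the IAO charge, at B3LYP-D3(BJ)/def2-SVP. The bond order of C8-C4 at the transition state, 0.59, is larger than that of C9-O3, 0.28. Measured against the whole change, C8-C4 has made 37% of its change in bond order at the transition state, and C9-O3 has made 69% of its change in bond order. Along the path C8-C4 lags behind C9-O3. On the sequence of the two cleavages, the blind forecast that C9-O3 would be further along than C8-C4 at the transition state holds: at the transition state, C8-C4 is less advanced than C9-O3.

What of the ring bonds? The same structure shows a bond order of 1.27 for C8-C2 at the transition state, a bond order of 1.44 for C7-C9 and a bond order of 1.44 for C2-C7.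

Where does that leave the saddle point between reactant and product? The two breaking bonds have made 53% of their change in bond order on average, and this is a central transition state. Could an intermediate hide along the way? As for the stages, the path has a single stage. What motion carries the molecule across? The structure has a single imaginary frequency of 544i cm-1, and C8-C4 makes up 63% of the stretching of the two breaking bonds in the imaginary mode.

What remains is the cost, and where the step ends. The level is ωB97M-V/def2-TZVP//B3LYP-D3(BJ)/def2-SVP in the gas phase, the energies are given in free energy (low modes after Grimme, 1 atm) and a barrier is counted from the reactant at its lowest located minimum, unless something else is named. The calculation gives a 36.7 kcal/mol barrier in free energy (low modes after Grimme, 1 atm) above the reactant at its lowest located minimum at ωB97M-V/def2-TZVP//B3LYP-D3(BJ)/def2-SVP in the gas phase. The blind forecast of 31.0 kcal/mol for the barrier in free energy (low modes after Grimme, 1 atm) above the reactant at its lowest located minimum at ωB97M-V/def2-TZVP//B3LYP-D3(BJ)/def2-SVP in the gas phase proved 5.7 kcal/mol too low. The step ends at a reaction energy of -18.2 kcal/mol in free energy (low modes after Grimme, 1 atm) between the separate, relaxed molecules of the two sides at ωB97M-V/def2-TZVP//B3LYP-D3(BJ)/def2-SVP in the gas phase.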